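Two small enamines meet here: a terminal alkene whose inner carbon bears two amino groups, and a terminal alkene whose inner carbon bears one amino group and one hydrogen.

`C=[C:8](N)[NH2:5].C=[CH:2]N>>C=[C:2](N)[C:8](=C)N.[NH3:5]`

The products are a diene with an amino group on each inner carbon, and ammonia. C8-C2 and N5-H2 form; C2-H2 and C8-N5 break. The reacting atoms make a ring of four atoms at the transition state. In the calculation each end of the path is one complex in which the molecules lie side by side.

In e, and in the order reactant end of the path, transition state, product end, the named atoms bear these IAO charges, at B3LYP-D3(BJ)/def2-SVP: C2 -0.01, -0.20, 0.11; H2 0.14, 0.29, 0.23; N5 -0.51, -0.35, -0.71; C8 0.24, 0.22, 0.12.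

C2 is the inner alkene carbon of the monoamine partner, bonded to its amino group and to H2; N5 is one of the two amino nitrogens on C8. For these two atoms, C2 is more negative at the transition state than at either end of the path: by 0.19 e than at the reactant end, by 0.31 e than at the product end; N5 is more positive at the transition state than at either end of the path: by 0.16 e than at the reactant end, by 0.36 e than at the product end. H2 is the hydrogen that leaves the alkene carbon for the departing amino group, and among the named atoms N5 and H2 have become more positive on the way to the transition state, by 0.16 e and 0.15 e, more than any other.

Once more in the order reactant end of the path, transition state, product end, the bonds that change have these Wiberg orders (IAO basis, at B3LYP-D3(BJ)/def2-SVP): C8-C2 0.00, 0.29, 1.03; N5-H2 0.01, 0.70, 0.95; C2-H2 0.93, 0.13, 0.00; C8-N5 1.12, 0.86, 0.00.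

C2-H2 is the vinylic bond to hydrogen, and C8-N5 ties the departing amino group to its alkene carbon. The calculation finds that of the bonds that form or break, C2-H2, which breaks, has come furthest at the transition state, 86% of its change in bond order, and C8-N5, which breaks, least, 23%. The synchronicity at the transition state is 0.66: it is counted over the bonds that form or break (C8-C2, N5-H2, C2-H2 and C8-N5), and 1 would mean that all of them have gone through the same share of their change in bond order.

Added up over the changing bonds that end at one atom, the Wiberg orders at the reactant end of the path, at the transition state and at the product end come to: C2 (C8-C2 and C2-H2): 0.93, 0.42, 1.03, lowest at the transition state; N5 (N5-H2 and C8-N5): 1.13, 1.56, 0.95, highest at the transition state; H2 (N5-H2 and C2-H2): 0.94, 0.83, 0.95, lowest at the transition state. Lowest at the transition state, by 0.10 or more against both ends, in 95, neither lowest nor highest by that much in 5, highest in 0: that is how the sum of the orders of an atom's changing bonds stands in every 100 named atoms, in the steps computed for this set as this one was, that have two or more such bonds and are more negative at the transition state than at either end of the path; C2 is among the 95 with the lowest sum at the transition state.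

For this exchange of an amino group on C8 against a vinyl carbon, the computed path has a barrier of 76.3 kcal/mol in electronic energy above the separated molecules at ωB97M-V/def2-TZVP//B3LYP-D3(BJ)/def2-SVP in the gas phase.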